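Start with what sits where on `C[C:5]1=[C:8](O)[C:3](=O)[O:2]1`. It is a ring of four atoms: O2, C3, C8 and C5. C3 carries the carbonyl oxygen and is bonded to O2 on one side and to C8 on the other. C8 carries the hydroxyl group and is double-bonded to C5. C5 carries the methyl group and closes the ring onto O2. Every ring atom is a reacting atom, and the hydroxyl and methyl groups stand directly on two of them.

Two paths leave this one structure, and at each transition state the reacting atoms form a ring of four atoms. Path 2 is `C[C:5]1=[C:8](O)[C:3](=O)[O:2]1>>C[C:5](=[O:2])[C:8](O)=[C:3]=O`. C3-O2 breaks, and that is the only bond lost. C5-O2 rises to a double bond, C3-C8 rises to a double bond, and C8-C5 drops to a single bond. In the open chain `C[C:5](=[O:2])[C:8](O)=[C:3]=O`, C5 ends as a ketone carbon and C3 as a ketene carbon. Path 1 is `C[C:5]1=[C:8](O)[C:3](=O)[O:2]1>>C[C:5]#[C:8]O.O=[C:3]=[O:2]`. Here two bonds break, C3-C8 and C5-O2, and the ring comes apart into two molecules, `O=[C:3]=[O:2]` and `C[C:5]#[C:8]O`. C3-O2 rises to a double bond and C8-C5 rises to a triple bond.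

The forecaster thought that path 1 would need two ring bonds to cleave at once in a forbidden-like transition state. It expected the alkyne to be a high-energy species. The forecaster reasoned that path 2 would break only the acyl-oxygen bond, and it judged that bond the weakest in the ring. It expected help from the hydroxyl group on C8 and from conjugation between the new ketone and the ketene. The forecaster expected that path 2 would have the lower barrier, and it guessed a definite gap between the two.

For the heights, unless something else is named, an energy here is an electronic energy at ωB97M-V/def2-TZVP on geometries from B3LYP-D3(BJ)/def2-SVP in the gas phase, and a barrier is counted from the minimum at the reactant end of the path. The blind forecast that path 2 would have the lower barrier holds: the barrier in electronic energy above the minimum at the reactant end of the path at ωB97M-V/def2-TZVP//B3LYP-D3(BJ)/def2-SVP in the gas phase on path 2, 4.2 kcal/mol, is lower than that on path 1, 38.1 kcal/mol. As for the spacing of the two barriers, the blind forecast of 20.0 kcal/mol for the gap by which path 2 would lie below the other, both barriers taken in electronic energy above the minimum at the reactant end of the path at ωB97M-V/def2-TZVP//B3LYP-D3(BJ)/def2-SVP in the gas phase, came out 13.9 kcal/mol too small. Path 2 is favoured over path 1, of the paths computed, and the barrier in electronic energy above the minimum at the reactant end of the path at ωB97M-V/def2-TZVP//B3LYP-D3(BJ)/def2-SVP in the gas phase of path 2 lies 33.9 kcal/mol below that of path 1.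

For comparison, the calculation gives path 2 a barrier of 2.8 kcal/mol in electronic energy above the minimum at the reactant end of the path at B3LYP-D3(BJ)/def2-SVP in the gas phase on path 2. Path 1 has a barrier of 32.6 kcal/mol in electronic energy above the minimum at the reactant end of the path at B3LYP-D3(BJ)/def2-SVP in the gas phase on path 1.

The far ends of the two paths come next. The reaction energy in electronic energy between the minima at the two ends of the path at ωB97M-V/def2-TZVP//B3LYP-D3(BJ)/def2-SVP in the gas phase on path 1, -7.8 kcal/mol, and that on path 2, -7.0 kcal/mol, are about the same.

Now the transition states themselves. Charges are IAO charges and bond orders are Wiberg bond orders in the IAO basis, at B3LYP-D3(BJ)/def2-SVP. The transition state is central in both paths. Path 1 breaks two bonds, and its optimised structure has a synchronicity of 0.50 at the transition state of path 1. The two breaking bonds have made 53% of their change in bond order on average at the transition state of path 1, and C5-O2 is further along than C3-C8 at the transition state of path 1.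

Then the charges around the ring. On path 1 the computed structure has 0.55 e on C3 at the transition state of path 1 and -0.52 e on O2. The remaining pair of ring atoms has 0.17 e on C5 and 0.12 e on C8. Path 2 has 0.48 e on C3 at the transition state of path 2 and -0.44 e on O2. Set side by side, the charge on C3 at the transition state of path 2, 0.48 e, is more negative than that at the transition state of path 1, 0.55 e.

Does the charge on C3 at the transition state go along with the barrier here?

In this pair the lower barrier in electronic energy above the minimum at the reactant end of the path at ωB97M-V/def2-TZVP//B3LYP-D3(BJ)/def2-SVP in the gas phase goes with the less positive charge on C3 at the transition state.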